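In `CC(=O)c1ccc([C:9](/[CH:1]=[CH:6]\[O:3][C:5](C)=O)=[O:2])cc1>>CC(=O)c1ccc(/[C:9](=[CH:1]/[CH:6]=[O:3])[O:2][C:5](C)=O)cc1` the bonds at stake are O2-C5, which forms, and O3-C5, which breaks. Atom C5 is the carbonyl carbon of the acetyl group, and it travels from O3 on C6 to O2 on C9. These two oxygens stand at the two ends of the chain through C9, C1 and C6. Along that chain the drawn bonds change as well: C9-C1 rises to a double bond and C6-O3 rises to a double bond, while O2-C9 drops to a single bond and C1-C6 drops to a single bond. The aryl ring on C9 keeps its bonds as drawn.

The step drawn here, read from left to right, is a 1,5-shift of an acyl group between the two oxygens of an enol ester of a 1,3-dicarbonyl compound.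

How high is the saddle point between these two structures? Unless something else is named, an energy here is an electronic energy at ωB97M-V/def2-TZVP on geometries from B3LYP-D3(BJ)/def2-SVP in the gas phase, and a barrier is counted from the reactant at its lowest located minimum. For this shift the calculation finds a 16.7 kcal/mol barrier in electronic energy above the reactant at its lowest located minimum at ωB97M-V/def2-TZVP//B3LYP-D3(BJ)/def2-SVP in the gas phase.

Does that height depend on the kind of energy quoted? With the vibrations brought in, the step has a 16.3 kcal/mol barrier in electronic energy with zero-point energy above the reactant at its lowest located minimum at ωB97M-V/def2-TZVP//B3LYP-D3(BJ)/def2-SVP in the gas phase. Next in line stands a 15.6 kcal/mol barrier in enthalpy above the reactant at its lowest located minimum at ωB97M-V/def2-TZVP//B3LYP-D3(BJ)/def2-SVP in the gas phase. Then comes an 18.0 kcal/mol barrier in free energy (harmonic, 1 atm) above the reactant at its lowest located minimum at ωB97M-V/def2-TZVP//B3LYP-D3(BJ)/def2-SVP in the gas phase.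

The soft vibrations call for a further choice. The treatment of low modes after Grimme gives each vibration an entropy lying between that of a harmonic oscillator and that of a free rotor, the softer the vibration the closer to the rotor, while zero-point energy and enthalpy stay harmonic. This treatment yields a 17.2 kcal/mol barrier in free energy (low modes after Grimme, 1 atm) above the reactant at its lowest located minimum at ωB97M-V/def2-TZVP//B3LYP-D3(BJ)/def2-SVP in the gas phase.

What of the standard state? The harmonic route then gives an 18.0 kcal/mol barrier in free energy (harmonic, 1 M) above the reactant at its lowest located minimum at ωB97M-V/def2-TZVP//B3LYP-D3(BJ)/def2-SVP in the gas phase. The route after Grimme gives a 17.2 kcal/mol barrier in free energy (low modes after Grimme, 1 M) above the reactant at its lowest located minimum at ωB97M-V/def2-TZVP//B3LYP-D3(BJ)/def2-SVP in the gas phase.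

From where is the climb counted? One molecule reacts here, and the end of the path offers a starting point of its own. From that point the shift of the acetyl group has a 14.5 kcal/mol barrier in electronic energy above the minimum at the reactant end of the path at ωB97M-V/def2-TZVP//B3LYP-D3(BJ)/def2-SVP in the gas phase.

Where does the step lead? The calculation has a reaction energy in electronic energy between the minima at the two ends of the path at ωB97M-V/def2-TZVP//B3LYP-D3(BJ)/def2-SVP in the gas phase that comes to 0.6 kcal/mol. The path also shows a reaction energy in electronic energy between the minima at the two ends of the path at B3LYP-D3(BJ)/def2-SVP in the gas phase that comes to -0.2 kcal/mol.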